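`CCC(=O)c1cccc[c:7]1[N+:4]#[C-:5]`

Two bonds to keep my eye on, C7-C5 and C7-N4, in this reaction: `CCC(=O)c1cccc[c:7]1[N+:4]#[C-:5]>>CCC(=O)c1cccc[c:7]1[C:5]#[N:4]`. As drawn, from left to right, this step is a rearrangement of an isocyanide to a nitrile. C7-N4 breaks and C7-C5 forms in the same step. Both bonds share C7, a carbon of the benzene ring, and that atom stays in the ring on both sides of the arrow. What changes is which end of a two-atom unit is attached to it. In the reactant, N4 is the attached end and C5 is the outer end, carrying nothing further. In the product, C5 is the attached end and N4 is the outer end. The triple bond between these two atoms is drawn on both sides of the arrow.

Formal charges, as drawn: the reactant has a plus on N4 and a minus on C5, and the product has none anywhere. The group on C7 in the reactant is the isocyano group; the group on the same ring carbon in the product is the cyano group. Neighbour count, atom by atom: N4 goes from two bonded neighbours, C7 and C5, to one, C5. C5 goes from one neighbour, N4, to two, N4 and C7. C7 has three neighbours in both structures: its two ring neighbours and the attached end of the unit.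

Now what else sits around the reacting atoms. The benzene ring is six-membered and carries two groups, on neighbouring carbons. One ring neighbour of C7 bears a propanoyl group: a ketone carbonyl carbon bonded straight to the ring, with an ethyl group on its other side. The other ring neighbour of C7 bears hydrogen, as do the remaining three ring carbons. The ketone group, the ethyl group and the ring bonds are drawn the same in reactant and product. At the saddle point on the path down to both ends, how far have C7-N4 and C7-C5 come, and where does that stand among steps of this class?

At B3LYP-D3(BJ)/def2-SVP in the gas phase: electronic energies, counted from the minimum at the reactant end of the path; a bond's progress is the share made of its change in Wiberg bond order between the path's two ends. 41.9 kcal/mol up to the saddle point, -19.3 kcal/mol from end to end of the path. The saddle point in numbers: C7-C5 1.64 Å (bond order 0.68) and C7-N4 1.78 Å (bond order 0.46). At the saddle point the two forming and breaking bonds have come 60% of their way on the mean; its class, 195 steps computed alike, has a median of 61%, with eight of ten from 53% to 62%: this step lies inside that span. Three classes computed alike, in the order of their median reaction energies, each with that median and with the median of how far the bonds have come at its saddle points: a Curtius rearrangement, 165 steps: -47.7 kcal/mol, 35%; this step's class, 195 steps: -19.3 kcal/mol, 61%; a Chugaev elimination, 42 steps: +2.6 kcal/mol, 45%. In this step's class the bonds have come within 8 points of the class's median in eight of ten or more of the steps: so much to allow for on a next step of the class. At the more reliable ωB97M-V/def2-TZVP the median reaction energy for the Curtius rearrangement would be about -56 kcal/mol in place of -47.7 kcal/mol.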